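Look at what sits around the reacting atoms in `C[S@:4]([CH2:7][C:9](Cl)=[CH2:5])=[N:8]C(=O)c1ccc(Cl)cc1>>C[S:4][N:8](C(=O)c1ccc(Cl)cc1)[CH2:5][C:9](Cl)=[CH2:7]`. S4 carries a methyl group, the methylene carbon C7 and a double bond to N8, and N8 in turn bears a para-chlorobenzoyl group. From C7 you reach C9, which holds a chlorine, and C9 is double-bonded to the terminal methylene carbon C5.

What has to change to get from left to right? Compare the two sides and you can name it: C5-N8 forms and C7-S4 breaks. C9-C7 rises to a double bond, and C5-C9 and S4-N8 each drop to a single bond. On the right, N8 holds S4, the benzoyl group and C5, while S4 keeps its methyl group and C9 keeps its chlorine. As drawn, from left to right, this step is a [2,3] rearrangement of an allyl sulfilimine to an N-allyl sulfenamide.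

Where do the structures of the path come from? The saddle point and the minima on both sides were optimised at B3LYP-D3(BJ)/def2-SVP, and every other level here is a single point on those geometries. That leaves you two questions. How high is the barrier at each level? And how far apart do the levels put it? Energies are given in electronic energy at B3LYP-D3(BJ)/def2-SVP in the gas phase and a barrier is counted from the reactant at its lowest located minimum, unless something else is named.

Take the shifts before the barriers. The first level to look at keeps the basis set of the reference. With B3LYP-D3(BJ)/def2-SVP as the reference, B3LYP/def2-SVP//B3LYP-D3(BJ)/def2-SVP gives a barrier, counted from the reactant at its lowest located minimum, that is 2.5 kcal/mol higher, in electronic energy in the gas phase. The next level differs from the reference in functional and in basis set. With B3LYP-D3(BJ)/def2-SVP as the reference, ωB97X-D/6-311+G(d,p)//B3LYP-D3(BJ)/def2-SVP gives a barrier, counted from the reactant at its lowest located minimum, that is 7.6 kcal/mol higher, in electronic energy in the gas phase.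

And the barriers themselves? On the geometries optimised at B3LYP-D3(BJ)/def2-SVP, the saddle point's and those of the minima on both sides, the barrier in electronic energy above the reactant at its lowest located minimum in the gas phase comes to 13.7 kcal/mol at B3LYP-D3(BJ)/def2-SVP, 16.2 kcal/mol at B3LYP/def2-SVP and 21.3 kcal/mol at ωB97X-D/6-311+G(d,p).

Now turn to the two ends of the path, and keep the same order of levels. What does the step come to from reactant to product? The reference level opens the series with a -23.9 kcal/mol reaction energy at B3LYP-D3(BJ)/def2-SVP in the gas phase, in electronic energy, between the reactant and the product, each at its lowest located minimum. Next stands a -22.5 kcal/mol reaction energy at B3LYP/def2-SVP//B3LYP-D3(BJ)/def2-SVP in the gas phase, in electronic energy, between the reactant and the product, each at its lowest located minimum. The third level gives a -21.8 kcal/mol reaction energy at ωB97X-D/6-311+G(d,p)//B3LYP-D3(BJ)/def2-SVP in the gas phase, in electronic energy, between the reactant and the product, each at its lowest located minimum.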